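`C1C[C:6](=[CH2:4])[C:1]1=[CH2:8].CC[C:5](C)=[S:9]`

Question: what does the barrier of this step come to, given that one saddle point can be quoted as several numbers?

The ring of atoms in which the bonds change has six members, C4, C6, C1, C8, C5 and S9, in the reaction `C1C[C:6](=[CH2:4])[C:1]1=[CH2:8].CC[C:5](C)=[S:9]>>CC[C@@:5]1(C)[CH2:8][C:1]2=[C:6](CC2)[CH2:4][S:9]1`. As drawn, from left to right, this step is a hetero-Diels-Alder reaction of a diene with a thiocarbonyl compound. The diene `[CH2:8]=[C:1]1CC[C:6]1=[CH2:4]` carries its methylene ends C4 and C8 on C6 and C1, which are neighbours in a four-membered ring. The thiocarbonyl compound `CC[C:5](C)=[S:9]` holds the carbon-sulfur double bond C5-S9, and C5 bears a methyl and an ethyl group. Two bonds form, C8-C5 and C4-S9. C1-C6 rises to a double bond. C8-C1 drops to a single bond, C6-C4 drops to a single bond, and C5-S9 drops to a single bond. The transition state is endo, with ethyl as the reference group.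

How high does this saddle point stand, and how does its height move from one kind of energy to the next? Here the level is ωB97M-V/def2-TZVP//B3LYP-D3(BJ)/def2-SVP in the gas phase, energies are told in electronic energy and a barrier is measured from the separated molecules, save where something else is named. On that footing the step has a barrier that comes to 13.1 kcal/mol above the separated molecules, in electronic energy at ωB97M-V/def2-TZVP//B3LYP-D3(BJ)/def2-SVP in the gas phase.

Zero-point energy is the vibrational energy that a molecule keeps even in its lowest vibrational state. Once it enters, the step shows a barrier that comes to 14.9 kcal/mol above the separated molecules, in electronic energy with zero-point energy at ωB97M-V/def2-TZVP//B3LYP-D3(BJ)/def2-SVP in the gas phase. Behind that value stands a shift: going from electronic energy to electronic energy with zero-point energy at B3LYP-D3(BJ)/def2-SVP in the gas phase raises the barrier, counted from the separated molecules, by 1.8 kcal/mol.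

What about enthalpy? The saddle point now stands at a barrier that comes to 14.1 kcal/mol above the separated molecules, in enthalpy at ωB97M-V/def2-TZVP//B3LYP-D3(BJ)/def2-SVP in the gas phase. As for the shift, going from electronic energy to enthalpy at B3LYP-D3(BJ)/def2-SVP in the gas phase moves the barrier, counted from the separated molecules, by 1.0 kcal/mol: the two values count as about the same.

Free energy comes next, and the calculation places the step at a barrier that comes to 28.3 kcal/mol above the separated molecules, in free energy (harmonic, 1 atm) at ωB97M-V/def2-TZVP//B3LYP-D3(BJ)/def2-SVP in the gas phase. The matching shift runs as follows: going from electronic energy to free energy (harmonic, 1 atm) at B3LYP-D3(BJ)/def2-SVP in the gas phase raises the barrier, counted from the separated molecules, by 15.2 kcal/mol.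

What does the treatment of low modes do to this value? The same saddle point carries a barrier that comes to 28.4 kcal/mol above the separated molecules, in free energy (low modes after Grimme, 1 atm) at ωB97M-V/def2-TZVP//B3LYP-D3(BJ)/def2-SVP in the gas phase.

And the standard state? The other choice brings a barrier that comes to 26.4 kcal/mol above the separated molecules, in free energy (harmonic, 1 M) at ωB97M-V/def2-TZVP//B3LYP-D3(BJ)/def2-SVP in the gas phase. Both choices applied at once give a barrier that comes to 26.6 kcal/mol above the separated molecules, in free energy (low modes after Grimme, 1 M) at ωB97M-V/def2-TZVP//B3LYP-D3(BJ)/def2-SVP in the gas phase.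

Where does the step lead? The product is `CC[C@@:5]1(C)[CH2:8][C:1]2=[C:6](CC2)[CH2:4][S:9]1`, in which a six-membered ring holding sulfur shares the bond C1-C6 with the four-membered ring. The step has a reaction energy that comes to -34.8 kcal/mol between the minima at the two ends of the path, in electronic energy at ωB97M-V/def2-TZVP//B3LYP-D3(BJ)/def2-SVP in the gas phase. The step also shows a reaction energy that comes to -30.4 kcal/mol between the minima at the two ends of the path, in electronic energy at B3LYP-D3(BJ)/def2-SVP in the gas phase.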